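`FC(F)[C:3]([O:1][CH2:2][CH:5]=[CH2:9])=[CH2:4]`

A new bond C4-C9 forms and O1-C2 breaks in the one step that carries `[CH2:9]=[CH:5][CH2:2][O:1][C:3](=[CH2:4])C(F)F` into `[CH2:2]=[CH:5][CH2:9][CH2:4][C:3](=[O:1])C(F)F`; in the same step C3-O1 rises to a double bond, C2-C5 rises to a double bond, C4-C3 drops to a single bond and C5-C9 drops to a single bond. With labels on the reacting atoms, the whole change is `FC(F)[C:3]([O:1][CH2:2][CH:5]=[CH2:9])=[CH2:4]>>FC(F)[C:3](=[O:1])[CH2:4][CH2:9][CH:5]=[CH2:2]`. The reactant, `FC(F)[C:3]([O:1][CH2:2][CH:5]=[CH2:9])=[CH2:4]`, is an open-chain ether. Its oxygen, O1, is bonded to two carbons, C2 and C3. C2 is a methylene carbon bonded to C5, and C5 carries one hydrogen and a double bond to the methylene end C9. C3 carries a double bond to the methylene end C4, and it also bears the difluoromethyl group, the one substituent in the molecule. Read along the bonds, the six reacting atoms make a chain in the order C4, C3, O1, C2, C5, C9, with a carbon-carbon double bond at each end and the oxygen inside. The two carbons at the ends of this chain, C4 and C9, each hold two hydrogens, and C2 and C5 bear hydrogen alone. The difluoromethyl group stands next to O1 and C4, and its own carbon, with two fluorines and one hydrogen, lies outside the chain of reacting atoms. The product, `FC(F)[C:3](=[O:1])[CH2:4][CH2:9][CH:5]=[CH2:2]`, is an open-chain ketone and an isomer of the reactant. O1 is the carbonyl oxygen on C3. C4 and C9 are two adjacent methylene groups that link the carbonyl carbon C3 to C5. C5 carries one hydrogen and a double bond to C2, which is now the methylene end of the chain. The difluoromethyl group ends up on the carbonyl carbon C3, the atom that bore it in the reactant.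

For this reaction's class there is a card, counted over 45 reactions that we computed ourselves; as drawn, each is a Claisen-type [3,3]-sigmatropic rearrangement of an allyl vinyl or allyl aryl ether, sulfide or amine, and each has a path that joins its two ends; all of them are computed here along the path that passes through a boat-shaped saddle point, and start from an allyl vinyl ether with at most one group, at position 2. At ωB97M-V/def2-TZVP//B3LYP-D3(BJ)/def2-SVP in the gas phase, all energies are electronic; a barrier counts from the minimum at the reactant end of the path. The card's barriers have a median of 33.2 kcal/mol; eight of ten lie between 26.7 kcal/mol and 35.8 kcal/mol. How far such an estimate carries, the members show: left out in turn and given the median of the others, they are missed by 2.0 kcal/mol on the mean; for 62% of them the estimate lies within two kcal/mol. This reaction's own estimate, made without it, is 33.1 kcal/mol. The calculation gives a barrier of 33.8 kcal/mol. This barrier lies inside the span in which eight of ten of the card's barriers lie. At 0.7 kcal/mol too low, the estimate's miss is smaller than the card's mean error of 2.0 kcal/mol. At the saddle point, for C4-C9 eight of ten of the card's reactions have 2.39 Å to 2.53 Å, the card estimates 2.40 Å, and the calculation gives 2.40 Å; for O1-C2 eight of ten of the card's reactions have 1.92 Å to 1.97 Å, the card estimates 1.94 Å, and the calculation gives 1.98 Å. By how far its bonds have changed, this is a central transition state.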